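`c1cc([C@H:2]2[CH:1]=[CH:7][CH2:9]2)ccn1>>c1cc(/[CH:2]=[CH:1]/[CH:7]=[CH2:9])ccn1`

`CC(C)(C)O[C@H:2]1[CH:1]=[CH:7][CH2:9]1>>CC(C)(C)O/[CH:2]=[CH:1]/[CH:7]=[CH2:9]`

The two reactions drawn here belong to one class: read from left to right, each is an electrocyclic ring opening of a cyclobutene.

One thing differs between the two structures: the group on C2. The 4-pyridyl member has a pyridine ring bonded to C2 through the ring carbon opposite the ring nitrogen. The tert-butoxy member has an oxygen on C2, and that oxygen carries a tert-butyl group. Apart from that, the two molecules are drawn alike. Each is a cyclobutene, a four-membered carbon ring. Going round it: C2, which bears one hydrogen and the group, then C1, C7 and the methylene C9, with the double bond at C1-C7.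

The bond changes are the same for both members. C2-C9 breaks, and this opens the ring. C2-C1 rises to a double bond, C7-C9 rises to a double bond, and C1-C7 drops to a single bond.

The group sits directly on C2, an atom that loses a bond: C2 is one end of the bond that breaks. No bond inside the pyridine ring or the tert-butoxy group is drawn as changing.

Both products are open-chain dienes with C2, C1, C7 and C9 in a row, C9 as a terminal methylene, and the C2-C1 double bond drawn trans. The group stays on C2: the 4-pyridyl member gives a pyridine carrying this chain, and the tert-butoxy member gives the chain on oxygen, with the tert-butyl group still attached.

Both media are asked on one set of geometries, optimised in the gas phase; all barriers here are electronic energies from one level, B3LYP-D3(BJ)/def2-SVP; both members' barriers are counted from the reactant at its lowest located minimum; no lower barrier is named where the two lie within 1.0 kcal/mol.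

In the gas phase the calculation gives 28.1 kcal/mol for the 4-pyridyl member and 23.4 kcal/mol for the tert-butoxy member; the tert-butoxy member's is the lower by 4.7 kcal/mol.

The barriers in a conductor-like polarizable continuum model of toluene are 28.1 kcal/mol for the 4-pyridyl member and 23.3 kcal/mol for the tert-butoxy member: the two lie 4.8 kcal/mol apart, and the tert-butoxy member has the lower barrier.

Set against the gas phase, the conductor-like model of toluene moves the 4-pyridyl member's barrier by 0.0 kcal/mol and the tert-butoxy member's by -0.1 kcal/mol: the gap (the tert-butoxy member's barrier less the 4-pyridyl member's) goes from -4.7 kcal/mol to -4.8 kcal/mol and so moves by 0.1 kcal/mol.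

Among 177 counted pairs that 120 reactions of the class form, 0.1 kcal/mol is the median size of a barrier's move and 0.1 kcal/mol that of a gap's; eight of ten gaps move by 0.2 kcal/mol or less; counted over the 110 pairs whose gap is called in the gas phase: the same order in the conductor-like model of toluene in 108, the other order in none, too close to call in 2; this pair is one of those counted.

With a further pair of the class in view, the gap in the gas phase stands for the gap in the conductor-like model of toluene, give or take 0.2 kcal/mol in eight cases of ten; a single barrier moves no further here than a gap: 0.1 kcal/mol in the median against 0.1 kcal/mol; what is counted is how the change of medium carries through a pair, not the error of the continuum model.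

This pair's own move of the gap, 0.1 kcal/mol, lies within the 0.2 kcal/mol of eight in ten; the pair's order holds: the tert-butoxy member has the lower barrier in the gas phase and in the conductor-like model of toluene.

How often such an estimate holds was counted on some computed cases of the class; for further cases it may hold less often.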